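`FC(F)[C:4]#[N+:9][S-:7].CO[C:3]1=[CH:2]CCCC1=O`

I start with what sits on the reacting atoms. C4 carries a difluoromethyl group and is tied to N9. N9 is tied to the terminal S7. C3 carries a methoxy group and stands next to the ketone carbon. C2 is the other alkene carbon and carries one hydrogen.

I write the step down: `FC(F)[C:4]#[N+:9][S-:7].CO[C:3]1=[CH:2]CCCC1=O>>CO[C@@:3]12C(=O)CCC[C@@H:2]1[C:4](C(F)F)=[N:9][S:7]2`. C4-C2 forms. S7-C3 forms. C2-C3 drops to a single bond. C4-N9 drops to a double bond.

The step drawn here, read from left to right, is a 1,3-dipolar cycloaddition of a nitrile sulfide to an alkene.

Now I follow the forecaster. The forecaster reasoned that the difluoromethyl group would make C4 more electrophilic. It thought C2 the nucleophilic end of the alkene. The forecaster judged that this complementary polarization should lower the barrier. It expected the substituted C3 and the bending of the dipole to raise the barrier somewhat. The forecaster reasoned that nitrile sulfides were very reactive dipoles with small distortion penalties.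

For the end of the step, the forecaster reasoned that two pi bonds would be traded for two sigma bonds. It expected the consumption of a high-energy dipole to release a great deal of energy. Lost conjugation between the alkene and the ketone should trim that only slightly.

Now I need an energy. Barriers are counted from the separated molecules; unless something else is named they are given in electronic energy, in the gas phase, at ωB97M-V/def2-TZVP//B3LYP-D3(BJ)/def2-SVP. The calculation finds a barrier of 1.8 kcal/mol in electronic energy above the separated molecules at ωB97M-V/def2-TZVP//B3LYP-D3(BJ)/def2-SVP in the gas phase. The blind forecast of 13.0 kcal/mol for the barrier in electronic energy above the separated molecules at ωB97M-V/def2-TZVP//B3LYP-D3(BJ)/def2-SVP in the gas phase lies 11.2 kcal/mol over the calculated value.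

I move the zero once, to the pair already in contact. That point gives a barrier of 5.8 kcal/mol in electronic energy above the complex of the two partners at ωB97M-V/def2-TZVP//B3LYP-D3(BJ)/def2-SVP in the gas phase.

I walk through the kinds of energy. Next comes a barrier of 2.5 kcal/mol in electronic energy with zero-point energy above the separated molecules at ωB97M-V/def2-TZVP//B3LYP-D3(BJ)/def2-SVP in the gas phase.

The enthalpy of activation is the heat content of the saddle point minus that of the starting molecules, with zero-point and thermal energy included. I now have a barrier of 2.3 kcal/mol in enthalpy above the separated molecules at ωB97M-V/def2-TZVP//B3LYP-D3(BJ)/def2-SVP in the gas phase. Going from electronic energy to enthalpy at B3LYP-D3(BJ)/def2-SVP in the gas phase moves the barrier, counted from the separated molecules, by 0.5 kcal/mol, which counts as about the same.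

Free energy is the next stop. Here I get a barrier of 15.7 kcal/mol in free energy (harmonic, 1 atm) above the separated molecules at ωB97M-V/def2-TZVP//B3LYP-D3(BJ)/def2-SVP in the gas phase. Going from electronic energy to free energy (harmonic, 1 atm) at B3LYP-D3(BJ)/def2-SVP in the gas phase raises the barrier, counted from the separated molecules, by 13.9 kcal/mol.

I treat the low modes next. That yields a barrier of 16.3 kcal/mol in free energy (low modes after Grimme, 1 atm) above the separated molecules at ωB97M-V/def2-TZVP//B3LYP-D3(BJ)/def2-SVP in the gas phase.

I change the standard state. The result is a barrier of 14.5 kcal/mol in free energy (low modes after Grimme, 1 M) above the separated molecules at ωB97M-V/def2-TZVP//B3LYP-D3(BJ)/def2-SVP in the gas phase. Its harmonic counterpart is a barrier of 13.9 kcal/mol in free energy (harmonic, 1 M) above the separated molecules at ωB97M-V/def2-TZVP//B3LYP-D3(BJ)/def2-SVP in the gas phase.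

I go on to where the step leads. The step has a -55.3 kcal/mol reaction energy in electronic energy between the separate, relaxed molecules of the two sides at ωB97M-V/def2-TZVP//B3LYP-D3(BJ)/def2-SVP in the gas phase. The blind forecast of -45.0 kcal/mol for the reaction energy in electronic energy between the separate, relaxed molecules of the two sides at ωB97M-V/def2-TZVP//B3LYP-D3(BJ)/def2-SVP in the gas phase lies 10.3 kcal/mol over the calculated value. The path has a -51.4 kcal/mol reaction energy in electronic energy between the minima at the two ends of the path at ωB97M-V/def2-TZVP//B3LYP-D3(BJ)/def2-SVP in the gas phase. I also find a -39.6 kcal/mol reaction energy in electronic energy between the minima at the two ends of the path at B3LYP-D3(BJ)/def2-SVP in the gas phase.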